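Student: What does this step do to its atoms, and what barrier belongs to it?

Tutor: Start with what sits on the reacting atoms in the step as drawn: `O=[C:4](C/[N:2]=[CH:3]/O)[NH2:9]>>O=[C:4]1C[N:2]1[CH:3](O)[NH2:9]`. The steps of its class are taken from two public data sets and computed anew: those in which the same pattern of bonds between the same elements forms, breaks and changes in order.

Take the reactant from its amide end. C4 is a carbonyl carbon, and it bears the carbonyl oxygen, the amino nitrogen N9 and a methylene carbon. That methylene carbon is bonded to N2, and N2 carries a double bond to C3. C3 bears one hydrogen and a hydroxyl group. The reactant is an open chain with no ring in it, and N9 and C3 stand at its two ends, with C4, the methylene carbon and N2 between them.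

Now compare the two sides of the arrow, one bond at a time. The C4-N9 bond breaks, so the amino group is lost from the carbonyl carbon. A new bond, N9-C3, forms, and the same amino group ends up on the carbon that held the hydroxyl group. A second new bond, C4-N2, forms between the carbonyl carbon and the nitrogen of the chain. The C3-N2 bond drops to a single bond. So two bonds form and one breaks, and all of this belongs to one step. No hydrogen changes its atom: the amino group keeps both of its hydrogens, and the hydroxyl group stays whole.

At the saddle point the reacting atoms C4, N2, C3 and N9 form a ring of four atoms.

What is new in the product is a three-membered ring of C4, the methylene carbon and N2, with the carbonyl oxygen still on C4. Outside that ring, N2 bears C3, which now carries the hydroxyl group, the amino group and its hydrogen.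

Barriers from the minimum at the reactant end of the path, in electronic energy, in the gas phase, on geometries optimised at B3LYP-D3(BJ)/def2-SVP. This step's barrier is 72.0 kcal/mol at B3LYP/def2-SVP and 71.1 kcal/mol at B3LYP-D3(BJ)/def2-SVP: it moves by -0.9 kcal/mol. Its class, 101 steps computed alike, has a median of -0.6 kcal/mol for that change, with eight of ten from -1.7 kcal/mol to +0.2 kcal/mol: this step lies inside that span. What to allow for on a next step of this class computed alike: 1.1 kcal/mol around the barrier at B3LYP/def2-SVP with the class's median added, as in eight of ten or more of these steps. For this step the sum is 71.4 kcal/mol and the barrier at B3LYP-D3(BJ)/def2-SVP 71.1 kcal/mol: 0.3 kcal/mol apart, within the allowance; with nothing added the two barriers lie 0.9 kcal/mol apart; this step is one of the 101 steps counted.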